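Student: What happens when these two molecules meet, and which new bond comes along first?

Tutor: Let us begin with the drawing, `c1ccc([N+:9](=[CH2:3])[O-:4])cc1.C/[CH:7]=[CH:6]/[N+](=O)[O-]>>C[C@@H:7]1[CH2:3][N:9](c2ccccc2)[O:4][C@H:6]1[N+](=O)[O-]`. Take the left partner, `[CH2:3]=[N+:9]([O-:4])c1ccccc1`, atom by atom. C3 is a methylene carbon, doubly bonded to N9. N9 carries the formal positive charge and a phenyl ring, and O4, with the formal negative charge, is bonded to N9. The right partner, `C/[CH:7]=[CH:6]/[N+](=O)[O-]`, has a carbon-carbon double bond, C7 to C6. C7 bears a methyl group and C6 bears a nitro group, drawn trans across the double bond. C3 and O4 are the two ends of the left partner, with N9 between them, and C7 and C6 are the two atoms they reach. On the right of the arrow, C3 is bonded to C7 and O4 is bonded to C6, so C3-C7 forms and O4-C6 forms. C3-N9 drops to a single bond, and so does C7-C6. The methyl group stays on C7, the nitro group stays on C6 and the phenyl ring stays on N9. The product as drawn holds a five-membered ring, with nitrogen and oxygen bonded to each other in it.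

The step drawn here, read from left to right, is a 1,3-dipolar cycloaddition of a nitrone to an alkene.

Two conventions apply from here on. Unless something else is named, an energy here is an electronic energy at B3LYP-D3(BJ)/def2-SVP in the gas phase and a barrier is counted from the complex of the two partners. The bond orders are of Wiberg's kind, in the IAO basis.

Now follow C3 and O4 along the path. Where does the transition state lie? The transition state is reached at 42% of the stretch of the path in which the bonds change. Look at C3-C7 and O4-C6 there: 42% into the stretch of the path in which the bonds change, the electronic energy at B3LYP-D3(BJ)/def2-SVP in the gas phase stands at 10.0 kcal/mol above the complex of the two partners; C3-C7 is 2.05 Å long (bond order 0.46), O4-C6 is 2.24 Å long (0.26). In the calculation, the climb to that saddle point is a barrier that comes to 10.0 kcal/mol above the complex of the two partners, in electronic energy at B3LYP-D3(BJ)/def2-SVP in the gas phase. Beside it stands a barrier that comes to 14.5 kcal/mol above the complex of the two partners, in electronic energy at ωB97M-V/def2-TZVP//B3LYP-D3(BJ)/def2-SVP in the gas phase.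

How far have the two forming bonds come at the saddle point? The two forming bonds have made 35% of their change in bond order at the transition state, on average: by that measure (under 40% early, over 60% late) it is early; where it lies on the way, in per cent of the stretch, is another measure. Which of C3-C7 and O4-C6 has come further there? C3-C7 is further along than O4-C6 at the transition state.

Do the two bonds change together or one after the other? Along the path C3-C7 changes before O4-C6. In figures, C3-C7 is half changed at 43% of the stretch of the path in which the bonds change, and O4-C6 is half changed at 68% of that stretch. Along the path the bonds change in one stage.

Now look again at C3-C7 and O4-C6: 74% into the stretch of the path in which the bonds change, the electronic energy at B3LYP-D3(BJ)/def2-SVP in the gas phase stands at 1.2 kcal/mol below the complex of the two partners; C3-C7 is 1.63 Å long (bond order 0.88), O4-C6 is 1.91 Å long (0.58). The point at 74% of that stretch is not the path's end: its energy stands 24.9 kcal/mol above the minimum at the product end of the path. The calculation finds a reaction energy of -26.1 kcal/mol between the minima at the two ends of the path, in electronic energy at B3LYP-D3(BJ)/def2-SVP in the gas phase.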